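`c1ccc(C[CH2:11]/[CH:9]=[CH:7]\[CH:2]=[CH:3]/[CH:4]=[CH2:6])cc1>>c1ccc(C/[CH:11]=[CH:9]/[CH:7]=[CH:2]\[CH:3]=[CH:4]/[CH3:6])cc1`

`C1CC([CH2:11]/[CH:9]=[CH:7]\[CH:2]=[CH:3]/[CH:4]=[CH2:6])C1>>C1CC(/[CH:11]=[CH:9]/[CH:7]=[CH:2]\[CH:3]=[CH:4]/[CH3:6])C1`

As drawn, from left to right, either reaction is a [1,7]-sigmatropic hydrogen shift.

Same in the benzyl member and the cyclobutyl member: an open chain of seven carbons, running C6, C4, C3, C2, C7, C9, C11. Double bonds stand at C4-C6, C2-C3 and C9-C7, with C6 as a methylene end, so each reactant is a triene. C11 is a saturated carbon and carries the hydrogen H11 that shifts. In both reactions the H11-C6 bond forms and the H11-C11 bond breaks. Along the chain, C11-C9, C7-C2 and C3-C4 each rise to a double bond, and C9-C7, C2-C3 and C4-C6 each drop to a single bond. The one group that changes sits directly on C11, an atom that loses a bond. In the benzyl member it is a methylene carrying a phenyl ring; in the cyclobutyl member it is a saturated ring of four carbons, attached through one ring carbon. Products: C6 is now a methyl carbon holding the former H11, and C11 is an alkene carbon double-bonded to C9 and still carrying the group. Each product is again a triene, with a methyl at one end of the chain and the benzyl or cyclobutyl group at the other.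

Which barrier is the lower is said only for gaps over 1.0 kcal/mol; the two barriers have one kind of zero: the reactant at its lowest located minimum; each structure is the one optimised in the gas phase, and the solvent model is laid on it by a single point; the kind of energy and the level stay the same throughout: electronic energy, at B3LYP-D3(BJ)/def2-SVP.

In the gas phase the calculation gives 22.3 kcal/mol for the benzyl member and 20.7 kcal/mol for the cyclobutyl member: the two lie 1.6 kcal/mol apart, and the cyclobutyl member has the lower barrier.

The benzyl member comes to a barrier of 22.9 kcal/mol in a conductor-like polarizable continuum model of acetonitrile, the cyclobutyl member to one of 21.3 kcal/mol: the cyclobutyl member has the lower one, by 1.6 kcal/mol.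

The change from the gas phase to the conductor-like model of acetonitrile moves the benzyl member's barrier by +0.6 kcal/mol and the cyclobutyl member's by +0.6 kcal/mol: taken as the cyclobutyl member's barrier less the benzyl member's, the gap is -1.6 kcal/mol before the change and after, no move to the tenth.

For the 164 pairs counted in this class, which 66 reactions make up, the same change of medium moves a barrier by 0.5 kcal/mol in the median and a pair's gap by 0.1 kcal/mol, sizes without sign; eight of ten gaps move by 0.5 kcal/mol or less; 102 of the pairs have a gap that is called in the gas phase: in the conductor-like model of acetonitrile the order is kept in 95 of these, turned round in none and too close to call in 7; this pair is one of those counted.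

With a further pair of the class in view, take the gap in the gas phase as the estimate of the gap in the conductor-like model of acetonitrile, usually to within 0.5 kcal/mol; a barrier by itself moves by 0.5 kcal/mol in the median, at least twice as far as a gap (0.1 kcal/mol); these numbers are on the change of medium alone, not on how true the continuum model is.

Here the gap moves by 0.0 kcal/mol and so lies within the 0.5 kcal/mol that eight of ten keep; the order of the two holds, with the cyclobutyl member the lower in the gas phase as in the conductor-like model of acetonitrile.

How often such an estimate holds was counted on some computed cases of the class; for further cases it may hold less often.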